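A chlorine atom and a cyano group are the two substituents in `Cl/[CH:7]=[CH:1]\[CH:4]=[CH2:3].N#C[C:5]#[CH:2]>>N#C[C:5]1=[CH:2][C@@H:7](Cl)[CH:1]=[CH:4][CH2:3]1`. As drawn, from left to right, this step is a Diels-Alder reaction with an alkyne as the dienophile. The diene `[CH2:3]=[CH:4]/[CH:1]=[CH:7]\Cl` is a chain of four carbons, C7, C1, C4 and C3, with its double bonds at C1-C7 and C3-C4 and a single bond at C4-C1 between them. The chlorine sits on C7, at one end of the chain, and C7 also carries a hydrogen. The other end, C3, is a methylene carbon with two hydrogens. C1 and C4 carry one hydrogen each, and across C1-C7 the chlorine and C4 are drawn cis. The dienophile `[CH:2]#[C:5]C#N` holds a carbon-carbon triple bond, C5-C2, with a hydrogen on C2 and the cyano group on C5. The ends of the diene are paired with the alkyne carbons as follows: C3, the methylene end, bonds to C5, the carbon with the cyano group, and C7, the carbon with the chlorine, bonds to C2, the carbon with the hydrogen. Two bonds form, C3-C5 and C7-C2. C3-C4 and C1-C7 each drop to a single bond, C4-C1 rises to a double bond, and the triple bond C5-C2 drops to a double bond. No change is drawn at the cyano group or at the carbon-chlorine bond. The product `N#C[C:5]1=[CH:2][C@@H:7](Cl)[CH:1]=[CH:4][CH2:3]1` has a new ring of six carbons that holds the double bonds C5-C2 and C4-C1. In this ring C7 bears the chlorine and a hydrogen and is drawn as a stereocentre, C3 is a methylene carbon, C5 bears the cyano group and C2 a hydrogen. Gas phase, electronic energies, barriers from the separated molecules; the geometries come from B3LYP-D3(BJ)/def2-SVP. +0.3 kcal/mol: by so much this step's barrier moves from M06-2X/def2-TZVP, 26.0 kcal/mol, to ωB97M-V/def2-TZVP, 26.3 kcal/mol. Its class, 78 steps computed alike, has a median of +0.1 kcal/mol for that change, with eight of ten from -0.5 kcal/mol to +0.7 kcal/mol: this step lies inside that span. A small median move, +0.1 kcal/mol: on a next step of this class computed alike allow for 0.6 kcal/mol around the barrier at M06-2X/def2-TZVP with the median added: so near the sum came to the barrier at ωB97M-V/def2-TZVP in eight of ten or more of these steps. This step's own sum, 26.1 kcal/mol, misses its barrier at ωB97M-V/def2-TZVP by 0.2 kcal/mol: within the allowance.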